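`C[C:5](=[O:4])/[C:7](N)=[C:6](/C)O`

What happens in this step, and how much does its barrier depend on the calculation behind it?

C6-O4 has to form in `C[C:5](=[O:4])/[C:7](N)=[C:6](/C)O>>C[C:5]1=[C:7](N)[C:6](C)(O)[O:4]1`, while C7-C6 drops to a single bond, C7-C5 rises to a double bond and C5-O4 drops to a single bond. The class of this step gathers steps that start from one molecule, drawn from a public data set and recomputed alike, in each of which, as here, a carbon-oxygen bond forms, a carbon-carbon single bond becomes a double bond, a carbon-carbon double bond becomes a single bond and a carbon-oxygen double bond becomes a single bond. The sorting looks at the changing bonds and at which of them share an atom, at nothing beyond in the molecule; the members hold up to 9 non-hydrogen atoms.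

The reactant is an open chain of three carbons, C5, C7 and C6, with a methyl group at each end. The double bond between C7 and C6 carries an amino group on C7 and a hydroxyl group on C6, beside that methyl group. C7 also bears the acetyl group, whose carbonyl carbon is C5 and whose carbonyl oxygen is O4. That oxygen carries no hydrogen, and the hydroxyl oxygen on C6 is a separate atom with no label. The new bond joins the two ends of the chain through O4. At the saddle point the reacting atoms form a ring of four atoms. The product holds a four-membered ring of O4, C5, C7 and C6, with its one double bond between C5 and C7. C6 now has four single bonds: to O4, to C7, to the hydroxyl group and to the methyl group.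

Barriers from the minimum at the reactant end of the path, in electronic energy, in the gas phase, on geometries optimised at B3LYP-D3(BJ)/def2-SVP. Between M06-2X/def2-TZVP and ωB97M-V/def2-TZVP this step's barrier moves by -3.0 kcal/mol: from 44.1 kcal/mol to 41.1 kcal/mol. Its class, 123 steps computed alike, has a median of -2.5 kcal/mol for that change, with eight of ten from -3.0 kcal/mol to -2.0 kcal/mol: this step lies at the lower edge of that span. For a next step computed alike expect the barrier at ωB97M-V/def2-TZVP within 0.5 kcal/mol of its barrier at M06-2X/def2-TZVP plus the class's median: it held in eight of ten or more of these steps. Left as it stands, this step's 44.1 kcal/mol at M06-2X/def2-TZVP lies 3.0 kcal/mol from its barrier at ωB97M-V/def2-TZVP; with the median added the sum reads 41.6 kcal/mol and misses by 0.5 kcal/mol: within the allowance. This step is itself among the 123 steps counted.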